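What sits on the atoms that must react? The small partner is `[CH:4]#[N+:2][S-:3]`. C4 carries one hydrogen and is triply bonded to N2, which bears the positive charge, and S3 at the other end bears the negative charge. The ring partner is the cyclopentene `COC[C:1]1=[CH:6]CCC1`, with a double bond between C1 and C6. C1 carries the methoxymethyl group, and C6 carries one hydrogen.

Which ends of the two partners can meet? Two ways are open. One way is `[CH:4]#[N+:2][S-:3].COC[C:1]1=[CH:6]CCC1>>COC[C@:1]12CCC[C@H:6]1[CH:4]=[N:2][S:3]2`. Here C4-C6 forms and S3-C1 forms, and the methoxymethyl-bearing carbon ends up bonded to sulfur. The rival way is `[CH:4]#[N+:2][S-:3].COC[C:1]1=[CH:6]CCC1>>COC[C@@:1]12CCC[C@@H:6]1[S:3][N:2]=[CH:4]2`. Here C4-C1 forms and S3-C6 forms, and the methoxymethyl-bearing carbon ends up bonded to the carbon of the small partner. On both paths C1-C6 drops to a single bond.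

What could be said from these structures alone, before any energy is known? The forecaster reasoned that the occupied orbital of the alkene would meet the empty orbital of the small partner. It reasoned that the methoxymethyl group would put the larger coefficient of that alkene orbital on C6. The forecaster expected that the best match would join C4 to C6 and send the sulfur to C1. The forecaster argued that a long sulfur-carbon bond to C1 would keep the methoxymethyl group away from the incoming partner. It thought that the rival path would force C4 into close range of that substituted carbon. The forecaster expected that the methoxymethyl-bearing carbon at sulfur path would have the lower barrier.

The level is ωB97M-V/def2-TZVP//B3LYP-D3(BJ)/def2-SVP in the gas phase and the energies are given in electronic energy, unless something else is named; a barrier is counted from the separated molecules. On the question of the barriers, the blind forecast that the methoxymethyl-bearing carbon at sulfur path would have the lower barrier does not hold: the barrier in electronic energy above the separated molecules at ωB97M-V/def2-TZVP//B3LYP-D3(BJ)/def2-SVP in the gas phase on the methoxymethyl-bearing carbon at carbon path, 8.8 kcal/mol, and that on the methoxymethyl-bearing carbon at sulfur path, 8.7 kcal/mol, are about the same.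

How wide is the gap between the two paths, then? The barrier in electronic energy above the separated molecules at ωB97M-V/def2-TZVP//B3LYP-D3(BJ)/def2-SVP in the gas phase of the methoxymethyl-bearing carbon at sulfur path and that of the methoxymethyl-bearing carbon at carbon path lie 0.1 kcal/mol apart, which counts as about the same. What may be claimed from that gap? The methoxymethyl-bearing carbon at sulfur path and the methoxymethyl-bearing carbon at carbon path lie too close to name a winner.

Do the transition states differ in any respect? That has to be checked bond by bond. Bond orders are Wiberg bond orders in the IAO basis, at B3LYP-D3(BJ)/def2-SVP. Where on the path do the saddle points stand? The transition state is early in both paths. How far has each forming bond come? C4-C6 stands at 27% of its change in bond order at the transition state of the methoxymethyl-bearing carbon at sulfur path, and S3-C1 stands at 20% of its change in bond order. For the rival pair of bonds, C4-C1 stands at 27% of its change in bond order at the transition state of the methoxymethyl-bearing carbon at carbon path, and S3-C6 stands at 22% of its change in bond order. Do these shares differ once they are averaged over each pair? The mean share of their change in bond order that the two forming bonds have made at the transition state of the methoxymethyl-bearing carbon at carbon path, 25%, and that at the transition state of the methoxymethyl-bearing carbon at sulfur path, 24%, are about the same. How evenly is the change shared between the two bonds of each path? The synchronicity at the transition state of the methoxymethyl-bearing carbon at carbon path, 0.91, is larger than that at the transition state of the methoxymethyl-bearing carbon at sulfur path, 0.85.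

That leaves the two products. Each, as drawn, has a double bond between C4 and N2 and a single bond between N2 and S3. How do the two paths compare in energy from start to end? The reaction energy in electronic energy between the separate, relaxed molecules of the two sides at ωB97M-V/def2-TZVP//B3LYP-D3(BJ)/def2-SVP in the gas phase on the methoxymethyl-bearing carbon at carbon path, -55.5 kcal/mol, and that on the methoxymethyl-bearing carbon at sulfur path, -56.2 kcal/mol, are about the same.

One doubt remains: how far does the comparison of barriers hang on the method? The barrier in electronic energy above the separated molecules at B3LYP-D3(BJ)/def2-SVP in the gas phase on the methoxymethyl-bearing carbon at carbon path, 3.7 kcal/mol, and that on the methoxymethyl-bearing carbon at sulfur path, 3.4 kcal/mol, are about the same.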